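`C=[C:2](/[CH:8]=[CH:1]/C)[N:4](C)N`

Which bonds have to be made and broken among N4, C1 and C8 in `C=[C:2](/[CH:8]=[CH:1]/C)[N:4](C)N>>C=[C:2]1[CH-:8][C@H:1](C)[N@+:4]1(C)N`? A carbon-nitrogen bond forms and a carbon-carbon double bond becomes a single bond: this pattern the step shares with the other members of its class, steps that start from one molecule, all from a public data set, all recomputed alike. For the class it counts which bonds change and which of them share an atom, nothing else in the molecule; no member has more than 10 non-hydrogen atoms.

The reactant is an open-chain diene with a hydrazine unit attached through N4. C2 is the inner diene carbon that bears N4; it also carries the terminal methylene and is singly bonded to C8. C8 bears one hydrogen and is joined by a trans double bond to C1, which bears one hydrogen and a methyl group. N4 is a neutral nitrogen with three neighbours: C2, a methyl group and an amino group. Two atoms, C2 and C8, lie between N4 and C1 along the chain. The new bond N4-C1 forms across that span, and C8-C1 drops to a single bond. No bond is broken as drawn.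

The product is a four-membered ring of N4, C1, C8 and C2, with the methylene on C2 standing outside the ring. N4 now bears a formal positive charge. C8 bears a formal negative charge. C1 is now a saturated carbon, and both C1 and N4 are drawn as stereocentres.

Both barriers are electronic energies in the gas phase, counted from the minimum at the reactant end of the path, on geometries from B3LYP-D3(BJ)/def2-SVP. From M06-2X/def2-TZVP to ωB97M-V/def2-TZVP this step's barrier goes from 63.7 kcal/mol to 62.5 kcal/mol: by -1.2 kcal/mol. Of its class 96 steps are computed alike: for them that move has a median of -1.2 kcal/mol, and eight of ten lie between -2.0 kcal/mol and 0.0 kcal/mol: this step lies inside that span. For a next step of this class computed alike, add the class's median to its barrier at M06-2X/def2-TZVP and allow 1.2 kcal/mol either way for the barrier at ωB97M-V/def2-TZVP: in the class itself that held for eight of ten or more of the steps. Left as it stands, this step's 63.7 kcal/mol at M06-2X/def2-TZVP lies 1.2 kcal/mol from its barrier at ωB97M-V/def2-TZVP; the class's median added gives a sum of 62.5 kcal/mol, 0.0 kcal/mol away: within the allowance. The 96 steps counted include this step.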